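Notes to self on a hydrogen shift, read off the drawings. The reactant is `[H]/N=C/[CH:4](C)[C-:7]=[NH2+:2]`. C4 is a saturated carbon carrying four things: a methyl group, the carbon of an imine group, the hydrogen H4, and C7. C7 is drawn with a negative formal charge and no hydrogen of its own; it is double-bonded to N2, which carries two hydrogens and a positive formal charge. The reacting carbons are direct neighbours, with an iminium-type nitrogen on one side and an imine arm on the other.

The product is `[H]/N=C/[C:4](C)=[CH:7]/[NH2:2]`. Here the former H4 sits on C7, both formal charges are gone, and N2 is a plain amino nitrogen.

Bookkeeping between the two drawings: C4-H4 breaks. C7-H4 forms. N2-C7 drops to a single bond. C4-C7 rises to a double bond. H4, C4 and C7 are the reacting atoms, so the transition state has a ring of three atoms, with the hydrogen bridging two bonded carbons.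

Questions to put to the saddle point. How long are the two bonds to H4 there? Has one of them changed by a greater share than the other? What have the two heavy-atom bonds done? How high is the barrier, and how do the two sides compare?

The saddle point and the energies are the RGD1 data set's: electronic energies at B3LYP-D3/TZVP in the gas phase, each side as the set optimised it. The set assigned the saddle point to this reaction with a trained classifier and reports no path followed from it at a DFT level. Bond orders (Wiberg, IAO basis) and IAO charges are ours, at B3LYP-D3(BJ)/def2-SVP on the set's geometries. The set lists the step the other way round, so the barrier at the set's level is counted from the set's energies of the saddle point and of the side told here as the reactant.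

On the bridging hydrogen, the optimised geometry says that C4-H4 at the transition state, 1.35 Å, is longer than C7-H4, 1.31 Å. The bond orders to H4 come next: the analysis shows a C4-H4 bond order of 0.42 at the transition state and a C7-H4 bond order of 0.46. Turned into shares of each bond's own change: C4-H4 has made 53% of its change in bond order, and C7-H4 has made 48% of its change in bond order. On the comparison of the two: C4-H4 and C7-H4 are about equally far along at the transition state. For the position of the saddle point, on average the two forming and breaking bonds stand at 51% of their change in bond order at the transition state, and the transition state is central.

Now the heavy-atom frame, which the drawings show swapping its double bond from one side of C7 to the other. The saddle point has an N2-C7 bond order of 1.37 at the transition state and a C4-C7 bond order of 1.33.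

Energies. The calculation finds a barrier of 22.1 kcal/mol above the reactant. Comparing the charge-separated reactant with the neutral product gives a reaction energy that comes to -41.8 kcal/mol. For the way back, putting H4 on C4 again, the same data imply a 63.8 kcal/mol reverse barrier above the product.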